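`C[n:8]1[n:9][n:7][c:6](-c2ccccc2C(F)(F)F)[n:3]1`

A methyl group sits on N8 and a benzene ring on C6 in the reaction `C[n:8]1[n:9][n:7][c:6](-c2ccccc2C(F)(F)F)[n:3]1>>C[N-:8][N+:3]#[C:6]c1ccccc1C(F)(F)F.[N:9]#[N:7]`. As drawn, from left to right, this step is a loss of dinitrogen from a 2,5-disubstituted tetrazole to a nitrile imine.

What else stands at the reacting atoms? The carbon next to the point of attachment on the benzene ring bears a trifluoromethyl group, and the other carbon in that position on the ring bears hydrogen. N3, N7 and N9 carry no substituent.

How is the ring of `C[n:8]1[n:9][n:7][c:6](-c2ccccc2C(F)(F)F)[n:3]1` built? Five atoms close it, in the sequence N8, N9, N7, C6, N3, with N3 joined back to N8. C6 is the one carbon among them, and the other four are nitrogen. N3 stands between the two substituted atoms, bonded to both C6 and N8.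

Which bonds of the ring break? Two do, C6-N7 and N8-N9. These two bonds flank the pair N9 and N7, so that pair is cut out of the ring as one unit, while C6, N3 and N8 stay in one piece.

What is new on the right? The pair N9 and N7 is now dinitrogen, `N#N`, with a triple bond between the two atoms and nothing else on either. The other product, `C[N-:8][N+:3]#[C:6]c1ccccc1C(F)(F)F`, is an open chain. In it C6 bears the benzene ring and a triple bond to N3, N3 carries a formal positive charge, and N8 carries a formal negative charge beside its methyl group.

What of the formal charges overall? The two on the chain cancel, which leaves the products with the same net charge as the reactant, drawn with formal charges on none of its atoms. The benzene ring and its trifluoromethyl group stand as drawn on both sides.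

In this class one molecule passes through the saddle point; level, geometries and harmonic frequencies: B3LYP-D3(BJ)/def2-SVP, gas phase; both barriers count from the reactant at its lowest located minimum. Added here is the change in zero-point energy, the energy that a molecule's vibrations keep even at absolute zero. A correction of -3.8 kcal/mol leads from 41.7 kcal/mol in electronic energy to 37.9 kcal/mol with zero-point energy. 197 reactions of the class are counted: their median correction is -3.7 kcal/mol, and four of five run from -3.9 kcal/mol to -3.6 kcal/mol. A margin of 0.2 kcal/mol around the electronic barrier less 3.7 kcal/mol took in at least four in five of these reactions: keep it for a further reaction. What the median correction gives here, 38.0 kcal/mol, misses the computed 37.9 kcal/mol by 0.1 kcal/mol: inside the margin.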